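`C/[N:4]=[N+:8](\C)[N-:1]C(=O)C(F)(F)F.CS[C:3]#[C:2]C>>CS[C:3]1=[C:2](C)[N:1](C(=O)C(F)(F)F)[N:8](C)[N:4]1C`

`CC(=O)[N-:1]/[N+:8](C)=[N:4]/C.CS[C:3]#[C:2]C>>CS[C:3]1=[C:2](C)[N:1](C(C)=O)[N:8](C)[N:4]1C`

Each of the two reactions drawn here, read from left to right, is a 1,3-dipolar cycloaddition of an azimine to an alkyne.

One change between the two structures: the group on N1. The trifluoroacetyl member carries a trifluoroacetyl group there, the acetyl member an acetyl group. In both, the carbonyl carbon of that group is bonded straight to N1; the carbon beyond it bears three fluorines in the trifluoroacetyl member and three hydrogens in the acetyl member. Everything else is drawn alike in the two.

The azimine is an open chain of three nitrogens, N4, N8 and N1. N4 carries a methyl group and is double-bonded to N8. N8 carries a methyl group and the formal positive charge. N1 carries the acyl group and the formal negative charge. The alkyne is the same molecule in both members: C2 and C3 are joined by the triple bond, C2 bears a methyl group and C3 a methylthio group.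

Two bonds form, N4-C3 and N1-C2: each end of the nitrogen chain takes one alkyne carbon. Nothing is drawn as breaking. N4-N8 drops to a single bond, and C3-C2 is drawn as a double bond in the product. The changed group stands directly on N1, an atom that gains a bond.

Each product is a neutral five-membered ring of N1, N8, N4, C3 and C2. N1 keeps its acyl group, N4 and N8 their methyl groups, C2 its methyl group and C3 its methylthio group.

The geometries come from B3LYP-D3(BJ)/def2-SVP for both kinds of energy, the harmonic frequencies from the same level; at 1.0 kcal/mol or less a gap counts as too close to call; the level and the medium stay the same throughout: B3LYP-D3(BJ)/def2-SVP, in the gas phase; for either member a barrier is the height above the separated molecules; a zero-point-corrected energy holds the electronic energy and the zero-point energy of the harmonic vibrations.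

The trifluoroacetyl member comes to a barrier of 5.1 kcal/mol in electronic energy, the acetyl member to one of 4.0 kcal/mol; between the two lies a gap of 1.1 kcal/mol, the acetyl member being the lower.

For the trifluoroacetyl member the barrier in the zero-point-corrected energy is 6.2 kcal/mol, for the acetyl member it is 5.2 kcal/mol; the gap, 1.0 kcal/mol, is too close to call.

From electronic energy to the zero-point-corrected energy the trifluoroacetyl member's barrier moves by +1.1 kcal/mol and the acetyl member's by +1.2 kcal/mol: the gap (the acetyl member's barrier less the trifluoroacetyl member's) goes from -1.1 kcal/mol to -1.0 kcal/mol and so moves by 0.1 kcal/mol.

Among 532 counted pairs that 359 reactions of the class form, by size, the median move is 0.9 kcal/mol for a barrier and 0.2 kcal/mol for a gap, and eight gaps of ten move by 0.3 kcal/mol or less; 355 of the pairs have a gap that is called in electronic energy: in the zero-point-corrected energy the order is kept in 342 of these, turned round in none and too close to call in 13; this pair is one of those counted.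

Should a further pair of this class come up, what the gap is in electronic energy serves as the estimate in the zero-point-corrected energy, and eight of ten stay within 0.3 kcal/mol of that; against a gap's 0.2 kcal/mol, a barrier's own median move is 0.9 kcal/mol: twice as much or more; what is counted is what the change of the kind of energy does to a pair's gap, not the error of the harmonic treatment.

With 0.1 kcal/mol, the move of this pair's gap lies within the allowance of 0.3 kcal/mol; the pair's order, called in electronic energy, comes too close to call in the zero-point-corrected energy.

How often such an estimate holds was counted on some computed cases of the class; for further cases it may hold less often.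

Outside that comparison, on the same geometries, the more reliable ωB97M-V/def2-TZVP gives electronic barriers of 13.1 kcal/mol for the trifluoroacetyl member and 10.1 kcal/mol for the acetyl member. With zero-point energy, by the same corrections as above, they become 14.2 kcal/mol for the trifluoroacetyl member and 11.3 kcal/mol for the acetyl member, so there the acetyl member has the lower barrier.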